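Question: for the addition of the azide `C[N:6]=[N+:3]=[N-:8]` to the alkene `[CH2:5]=[C:2](C)CC`, how high is the barrier, and what does that word cover?

Start with the groups as drawn. N6 carries a methyl group, N3 is the central nitrogen with the formal positive charge, and N8 is the terminal nitrogen with the formal negative charge. On the alkene, C2 carries a methyl and an ethyl group, whereas C5 is a plain methylene end. N6-C5 forms and N8-C2 forms, which gives the ring compound `CC[C@@]1(C)CN(C)N=N1`. At the transition state the reacting atoms make a ring of five atoms.

The forecaster reasoned that this orientation keeps the methylated nitrogen away from the substituted carbon. It reasoned that the orbital amplitudes of the two partners would sit at ends that this path does not join, so little help was expected from that side. The forecaster judged the doubly alkylated alkene a poor partner for an azide, and the barrier should therefore lie above that of a simple terminal alkene. For the reaction energy, the forecaster argued that trading two pi bonds for two sigma bonds should release energy. It thought that the loss of an alkyl-stabilised double bond and a weak nitrogen-nitrogen single bond in the ring would keep the release moderate.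

A convention comes before any number: unless something else is named, an energy here is an electronic energy at ωB97M-V/def2-TZVP on geometries from B3LYP-D3(BJ)/def2-SVP in the gas phase, and a barrier is counted from the separated molecules. For this saddle point the calculation gives a barrier in electronic energy above the separated molecules at ωB97M-V/def2-TZVP//B3LYP-D3(BJ)/def2-SVP in the gas phase that comes to 21.8 kcal/mol. The blind forecast of 23.0 kcal/mol for the barrier in electronic energy above the separated molecules at ωB97M-V/def2-TZVP//B3LYP-D3(BJ)/def2-SVP in the gas phase came out 1.2 kcal/mol too high, which counts as a hit. On the energy of the whole step, the blind forecast of -23.0 kcal/mol for the reaction energy in electronic energy between the separate, relaxed molecules of the two sides at ωB97M-V/def2-TZVP//B3LYP-D3(BJ)/def2-SVP in the gas phase came out 9.8 kcal/mol too high.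

Now the kinds of energy in turn. With the vibrational ground level included, one obtains a barrier in electronic energy with zero-point energy above the separated molecules at ωB97M-V/def2-TZVP//B3LYP-D3(BJ)/def2-SVP in the gas phase that comes to 22.8 kcal/mol. Next comes a barrier in enthalpy above the separated molecules at ωB97M-V/def2-TZVP//B3LYP-D3(BJ)/def2-SVP in the gas phase that comes to 22.2 kcal/mol. The free energy of activation is the free energy of the saddle point, thermal and entropic terms included, counted from that of the starting molecules. Its harmonic form is a barrier in free energy (harmonic, 1 atm) above the separated molecules at ωB97M-V/def2-TZVP//B3LYP-D3(BJ)/def2-SVP in the gas phase that comes to 35.1 kcal/mol. As for the size of that step, going from electronic energy to free energy (harmonic, 1 atm) at B3LYP-D3(BJ)/def2-SVP in the gas phase raises the barrier, counted from the separated molecules, by 13.3 kcal/mol. Treating the low modes differently and changing the standard state leads to a barrier in free energy (low modes after Grimme, 1 M) above the separated molecules at ωB97M-V/def2-TZVP//B3LYP-D3(BJ)/def2-SVP in the gas phase that comes to 33.5 kcal/mol.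

Finally the level of theory, on the same geometries: the barrier in electronic energy above the separated molecules in the gas phase, always with the saddle point and the minima on both sides as optimised at B3LYP-D3(BJ)/def2-SVP, comes to 15.6 kcal/mol at B3LYP-D3(BJ)/def2-SVP, 14.4 kcal/mol at B3LYP-D3(BJ)/6-31G(d), 24.3 kcal/mol at M06-2X/def2-TZVP, 19.1 kcal/mol at PBE0-D3(BJ)/def2-TZVP and 21.8 kcal/mol at ωB97M-V/def2-TZVP.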